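Two bonds have to form and two have to break in `COC(=O)C[S:4]CC(=O)OC.C[C:3](=[O:7])[O:1][OH:5]>>COC(=O)C[S:4](CC(=O)OC)=[O:5].C[C:3]([OH:7])=[O:1]`: S4-O5 and H5-O7 form, O5-H5 and O5-O1 break. Reading the drawing atom by atom, O5 begins on the peroxide link between O1 and H5 and ends bonded to S4 alone. H5 ends on O7, the carbonyl oxygen of the reactant. O1 stays on C3. In the drawn product, O1-C3 rises to a double bond and C3-O7 drops to a single bond. S4 keeps its two methylene neighbours, each carrying a methyl ester group, on both sides. As drawn, from left to right, this step is an oxidation of a sulfide or thiophene at sulfur by a peracid. The barrier is computed for the neutral sulfide and the neutral peracid in the gas phase, so it gives no rate, and this step alone does not show how a sulfide compares with its sulfoxide.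

The saddle point of this step and the minima on both sides were optimised at B3LYP-D3(BJ)/def2-SVP in the gas phase, and every other level here is a single point on those structures. Three questions stand open. How high is the saddle point at the level that found it? What do the two single-point levels give for this saddle point? And how far apart are the numbers, level by level?

Unless something else is named, an energy here is an electronic energy at B3LYP-D3(BJ)/def2-SVP in the gas phase and a barrier is counted from the separated molecules. For the step as drawn, the calculation arrives at a barrier that comes to 3.0 kcal/mol in electronic energy above the separated molecules at B3LYP-D3(BJ)/def2-SVP in the gas phase. With the basis set exchanged, on those geometries, the calculation brings a barrier that comes to 4.3 kcal/mol in electronic energy above the separated molecules at B3LYP-D3(BJ)/6-31G(d)//B3LYP-D3(BJ)/def2-SVP in the gas phase. With the functional exchanged and the basis set of the geometry kept, again on those geometries, the calculation brings a barrier that comes to 7.6 kcal/mol in electronic energy above the separated molecules at PBE0-D3(BJ)/def2-SVP//B3LYP-D3(BJ)/def2-SVP in the gas phase.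

Then the other side of the step: what separates the products from the reactants at each level? The level of the geometry yields a reaction energy that comes to -30.8 kcal/mol in electronic energy between the separate, relaxed molecules of the two sides at B3LYP-D3(BJ)/def2-SVP in the gas phase. On those geometries, the level with the exchanged basis set yields a reaction energy that comes to -31.0 kcal/mol in electronic energy between the separate, relaxed molecules of the two sides at B3LYP-D3(BJ)/6-31G(d)//B3LYP-D3(BJ)/def2-SVP in the gas phase. On the same geometries, the level with the exchanged functional yields a reaction energy that comes to -31.4 kcal/mol in electronic energy between the separate, relaxed molecules of the two sides at PBE0-D3(BJ)/def2-SVP//B3LYP-D3(BJ)/def2-SVP in the gas phase.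

Back to the saddle point, and to the gaps between the levels. Taking the exchanged basis set again, with B3LYP-D3(BJ)/def2-SVP as the reference, B3LYP-D3(BJ)/6-31G(d)//B3LYP-D3(BJ)/def2-SVP gives a barrier, counted from the separated molecules, that is 1.3 kcal/mol higher, in electronic energy in the gas phase. For the exchanged functional, with B3LYP-D3(BJ)/def2-SVP as the reference, PBE0-D3(BJ)/def2-SVP//B3LYP-D3(BJ)/def2-SVP gives a barrier, counted from the separated molecules, that is 4.6 kcal/mol higher, in electronic energy in the gas phase. Outside that comparison, ωB97M-V/def2-TZVP, which benchmarks usually find more accurate, gives this step a reaction energy of -42.9 kcal/mol on the same geometries.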